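The reactant is an allyl vinyl ether that carries a fluorine on the inner carbon of its allyl double bond; the product is an open-chain aldehyde with a fluoroalkene at the far end of the chain: `F[C:4]([CH2:8][O:1][CH:2]=[CH2:7])=[CH2:3]>>F[C:4](=[CH2:8])[CH2:3][CH2:7][CH:2]=[O:1]`. As drawn, one bond forms, C7-C3, and one bond breaks, O1-C8, and the reacting atoms make up a ring of six atoms in a chair shape at the transition state.

Atom by atom, the IAO charge, at B3LYP-D3(BJ)/def2-SVP, in e at the reactant end of the path, then at the transition state, then at the product end: C7 -0.36, -0.31, -0.29; C2 0.06, 0.12, 0.27; O1 -0.32, -0.40, -0.36; C8 -0.06, -0.16, -0.36; C4 0.28, 0.26, 0.30; C3 -0.35, -0.27, -0.26. C8 is the methylene group that lies between the ether oxygen and the fluorine-bearing carbon in the reactant and stands as the terminal carbon of the fluoroalkene in the product; the largest shift toward negative charge among the labelled atoms on the way to the transition state is C8's: 0.10 e. About half of the shift in charge on the labelled atoms is done by the transition state.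

Once more in the order reactant end of the path, transition state, product end, the bonds that change have these Wiberg orders (IAO basis, at B3LYP-D3(BJ)/def2-SVP): C7-C3 0.00, 0.31, 0.99; O1-C8 0.95, 0.46, 0.00; C2-O1 1.05, 1.38, 1.95; C8-C4 1.00, 1.34, 1.88; C7-C2 1.89, 1.53, 0.99; C4-C3 1.88, 1.51, 1.02. O1-C8 is the link from the ether oxygen to the allylic methylene group, and C7-C3 joins the two terminal methylene carbons of the vinyl and the fluoroallyl group; among the bonds that form or break the one furthest along at the transition state is O1-C8, which breaks, at 52% of its change in bond order; the one least far along is C7-C3, which forms, at 32%. The synchronicity at the transition state is 0.76: it is counted only over the bonds that form or break (C7-C3 and O1-C8), not over those that only change their order, and 1 would mean that all of them have gone through the same share of their change in bond order. Two of the changing bonds end at C8, the one to the oxygen O1 and the one to the fluorinated carbon C4. Added up over the changing bonds that end at one atom, the Wiberg orders at the reactant end of the path, at the transition state and at the product end come to: C8 (O1-C8 and C8-C4): 1.95, 1.80, 1.88, at the transition state neither lowest nor highest by as much as 0.10. For the passage of the fluorinated ether through the chair-shaped ring of six atoms the calculation gives a 34.8 kcal/mol barrier in electronic energy above the reactant at its lowest located minimum at ωB97M-V/def2-TZVP//B3LYP-D3(BJ)/def2-SVP in the gas phase.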